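Bonds to account for in `COC(=O)[N-:3]/[N+:6](C)=[N:2]/C.CC(=O)O[CH:5]=[CH2:1]>>COC(=O)[N:3]1[N:6](C)[N:2](C)[C@@H:5](OC(C)=O)[CH2:1]1`: N2-C5 forms, N3-C1 forms, and nothing is drawn as breaking. Three further bonds need tracking. N2-N6 drops to a single bond. C5-C1 drops to a single bond. N6-N3 is drawn as a single bond on both sides of the arrow.

Now the molecules, left to right. The nitrogen partner is `C/[N:2]=[N+:6](\C)[N-:3]C(=O)OC`, an open chain of three nitrogens in the order N3, N6, N2. As drawn, N3 carries the formal negative charge, N6 carries the formal positive charge, and N6 is double-bonded to N2. The other partner is vinyl acetate, `[CH2:1]=[CH:5]OC(C)=O`: C5 and C1 are its two alkene carbons. The product is `COC(=O)N1C[C@H](OC(C)=O)N(C)N1C`, neutral and with no formal charges left.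

The step drawn here, read from left to right, is a 1,3-dipolar cycloaddition of an azimine to an alkene.

Notes on what sits at each reacting atom, as drawn. N3 bears the methoxycarbonyl group, so a carbonyl carbon is its direct neighbour. N6, the middle nitrogen, bears a methyl group. N2 bears a methyl group as well. C5 bears the acetoxy group through its oxygen, plus one hydrogen. C1 is a bare methylene end, with two hydrogens and no other substituent.

Walking through the step: the two ends of the nitrogen chain add across the two alkene carbons. N2, the methyl-bearing end, joins C5, the acetoxy-bearing carbon. N3, the end with the methoxycarbonyl group, joins C1, the methylene carbon. Both new bonds belong to the same step, and no intermediate is drawn between the two sides of the arrow. The closed ring runs N3, N6, N2, C5, C1 and back to N3. In the product, C5 holds N2, C1, the acetoxy oxygen and a hydrogen, so it is a stereocentre, drawn with one configuration. All three nitrogens now have three single bonds each, and the methyl groups stay on N6 and N2. At the transition state, the reacting atoms form a ring of five atoms, and the shape is exo.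

Energies are electronic, at B3LYP-D3(BJ)/def2-SVP in the gas phase, counted from the complex of the two partners; how far a bond has come means the share made of its change in Wiberg bond order between the path's two ends. 14.1 kcal/mol is the barrier, -31.4 kcal/mol the reaction energy. At the saddle point N2-C5 measures 2.15 Å (bond order 0.37) and N3-C1 measures 2.10 Å (bond order 0.38). The 45 steps of its class, computed alike, have a median of 39% for how far the two forming bonds have come at the saddle point, and eight of ten lie between 35% and 41%; here it is 37% on the mean: this step lies inside that span. Cut in two at their median reaction energy, -26.9 kcal/mol, these steps part so: the more downhill half has its saddle points at a median of 38%, the other half at 40%: in this class the bonds have come less far at the saddle points of the more downhill steps; this step is of the more downhill half. Three classes computed alike, in the order of their median reaction energies, each with that median and with the median of how far the bonds have come at its saddle points: 222 steps of the kind a diimide reduction of an alkene: -71.4 kcal/mol, 21%; this step's own class, 45 steps: -26.9 kcal/mol, 39%; 128 steps of the kind a loss of dihydrogen from a five-membered ring (a 1,4-elimination across the ring): +10.1 kcal/mol, 47%. In this step's class the bonds have come within 4 points of the class's median in eight of ten or more of the steps: so much to allow for on a next step of the class; less far the more downhill that next step is.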